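In `C[SiH2:9][C:7](C)=[O:4]>>C[SiH2:9][O:4][C:7]C`, Si9-O4 has to be made and Si9-C7 broken: the silicon atom moves from C7 to the neighbouring O4 within a single molecule. The reactant is a small carbonyl compound with no ring and no formal charge. Its carbonyl carbon C7 is double-bonded to O4 and carries two further groups, a methyl group and the silyl group attached through Si9. Si9 in turn bears two hydrogens and a methyl group next to its bond to C7. O4 bears nothing beyond C7, and it stands one bond away from the carbon that holds the silicon. In the same step C7-O4 drops to a single bond. The product is a carbene, also free of rings and charges: C7 now has two bonds, one to its methyl group and one to O4, and O4 now links C7 to Si9. The numbers of 48 reactions of our own computing, each, as drawn, a 1,2-shift of silicon from carbon to oxygen in an acylsilane, stand together on a card (a summary in numbers, counted over reactions of one class) of this reaction's class; these reactions all start from an acylsilane with three hydrogens or three methyl groups on silicon, or an acetylsilane with two hydrogens and a carbon group on silicon. Measured from the minimum at the reactant end of the path, every barrier here is an electronic energy at ωB97M-V/def2-TZVP//B3LYP-D3(BJ)/def2-SVP in the gas phase. 29.3 kcal/mol is the card's median barrier, and 27.7 kcal/mol to 30.5 kcal/mol holds eight of ten of its barriers. The card checks itself: one member is left out and estimated by the median of the rest, and so each in turn; the mean miss is 0.9 kcal/mol, and 85% of the members are met within two kcal/mol. Without this reaction in the count the card's median, its estimate, is 29.3 kcal/mol. For this reaction the calculation gives a barrier of 29.5 kcal/mol. The range of eight in ten of the card's barriers has this one inside it. The estimate is 0.2 kcal/mol too low; this miss is smaller than the card's mean error, 0.9 kcal/mol. At the saddle point, for Si9-O4 eight of ten of the card's reactions have 1.81 Å to 1.89 Å, the card estimates 1.84 Å, and the calculation gives 1.84 Å; for Si9-C7 eight of ten of the card's reactions have 2.04 Å to 2.09 Å, the card estimates 2.06 Å, and the calculation gives 2.06 Å.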